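In `[CH:3]#[N+:2][NH-:4].C1CC1[CH:7]=[CH2:1]>>C1CC1[C@@H:7]1[NH:4][N:2]=[CH:3][CH2:1]1`, which bonds have to be made and broken, and how high is the barrier?

Two bonds have to be made: C3-C1 and N4-C7. No bond is lost entirely: C3-N2 goes from a triple bond to a double bond, and C1-C7 drops to a single bond.

Take the partners one at a time. In `[CH:3]#[N+:2][NH-:4]` the chain of three heavy atoms runs C3, N2, N4. C3 carries one hydrogen and a triple bond to N2. N2 carries the formal positive charge, and N4 carries one hydrogen and the formal negative charge. The two ends of this chain, C3 and N4, are the atoms that take on new partners.

In `C1CC1[CH:7]=[CH2:1]` the double bond joins C7 and C1. C1 is the terminal methylene end, and C7 carries one hydrogen and the cyclopropyl group.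

Now pair the ends by their labels: C3 goes to C1, and N4 goes to C7. The carbon end of the chain thus meets the methylene end, and the nitrogen end meets the carbon with the cyclopropyl group. At the transition state the reacting atoms form a ring of five atoms: C3, N2, N4, C7 and C1.

Read the product `C1CC1[C@@H:7]1[NH:4][N:2]=[CH:3][CH2:1]1` round its ring. C7 is bonded to N4, N4 to N2, N2 to C3 by a double bond, C3 to C1, and C1 back to C7. That is a five-membered ring. N4 keeps its hydrogen, C3 keeps its hydrogen, and C1 ends as a ring methylene between C3 and C7. N2 and N4 stand neutral in the product. C7 is a stereocentre as drawn, and it bears the cyclopropyl group. The three carbons of that group carry no label, and none of its bonds is among those that change.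

Each number in a solvent rests on single points at the gas-phase geometries, in electronic energy at B3LYP-D3(BJ)/def2-SVP, and is set against the gas phase; the barrier is counted from the complex of the two partners; up to 0.5 kcal/mol counts as about the same. For this saddle point the calculation gives a barrier of 10.6 kcal/mol in the gas phase. In the conductor-like model acetonitrile raises the barrier by 0.7 kcal/mol and toluene raises it by 0.4 kcal/mol: the second counts as about the same as in the gas phase. In SMD acetonitrile raises the barrier by 0.1 kcal/mol and toluene lowers it by 0.1 kcal/mol: both count as about the same as in the gas phase. For acetonitrile SMD leaves the barrier 0.6 kcal/mol below the conductor-like model's, the larger of the two gaps between the models. By charge is meant the IAO charge. The labelled atoms are C3, N2 and N4 of `[CH:3]#[N+:2][NH-:4]` and C1 and C7 of the vinyl group of `[CH2:1]=[CH:7]C1CC1`: at them C3-C1 and N4-C7 form, C3-N2 goes from triple to double, and C1-C7 drops to a single bond. The labelled atoms bear 0.23 e less charge, whatever its sign, at the transition state than at the reactant end of the path. In every 100 steps computed alike whose labelled atoms bear over 0.10 e less charge, signs aside, at the transition state, acetonitrile in the conductor-like model lowers the barrier in 31, raises it in 34 and leaves it about the same in 35: this step belongs to the 34 with the higher barrier; in SMD acetonitrile leaves this step's barrier about the same.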